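In `F[C:8](=[CH2:1])[CH:2]=[O:4].C1C[CH:3]=[CH:6]1>>F[C:8]1=[CH:2][O:4][C@@H:3]2CC[C@@H:6]2[CH2:1]1`, the bonds to be made are C1-C6 and O4-C3. As drawn, from left to right, this step is a hetero-Diels-Alder reaction of a heterodiene with an alkene. Nothing is lost from either molecule: every atom of both reactants stands in the product. The heterodiene is `[CH2:1]=[C:8](F)[CH:2]=[O:4]`, an unsaturated aldehyde whose conjugated chain runs through four atoms: C1, C8, C2 and O4. C1 is a terminal methylene carbon, doubly bonded to C8. C8 carries the fluorine atom and is singly bonded to C2, the aldehyde carbon, which bears one hydrogen and is doubly bonded to O4. The alkene is `[CH:3]1=[CH:6]CC1`, cyclobutene, a ring of four carbon atoms. Its double bond joins C3 and C6, each bearing one hydrogen, and the two remaining ring atoms are methylene groups. C1 and O4, the two ends of the heterodiene, are the atoms that meet the alkene: C1 bonds to C6 and O4 bonds to C3. C1-C8 drops to a single bond. C2-O4 drops to a single bond. C6-C3 also drops to a single bond. C8-C2 rises to a double bond. At the transition state the reacting atoms form a ring of six atoms, and its shape is exo. The product `F[C:8]1=[CH:2][O:4][C@@H:3]2CC[C@@H:6]2[CH2:1]1` holds a new oxygen-containing ring of six atoms, fused to the four-membered carbon ring along C3-C6. In it, O4 is an ether oxygen between C2 and C3, C1 is a methylene group between C8 and C6, and the fluorine stands on C8 of the new ring double bond; C3 and C6 are stereocentres, each still bearing its hydrogen. Both barriers are electronic energies in the gas phase, counted from the separated molecules, on geometries from B3LYP-D3(BJ)/def2-SVP. +0.5 kcal/mol: by so much this step's barrier moves from M06-2X/def2-TZVP, 21.9 kcal/mol, to ωB97M-V/def2-TZVP, 22.4 kcal/mol. Of its class 153 steps are computed alike: for them that move has a median of +0.4 kcal/mol, and eight of ten lie between 0.0 kcal/mol and +0.8 kcal/mol: this step lies inside that span. Between M06-2X/def2-TZVP and ωB97M-V/def2-TZVP the class's median move is small, +0.4 kcal/mol: on a next step of this class computed alike it is the allowance that counts: 0.4 kcal/mol around the barrier at M06-2X/def2-TZVP with the median added, as in eight of ten or more of these steps. On this step itself 21.9 kcal/mol with the median added gives 22.3 kcal/mol, 0.1 kcal/mol from the 22.4 kcal/mol at ωB97M-V/def2-TZVP: within that allowance.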